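What does a reader need to settle on meeting `C=[C:7](N)[CH2:3][CH2:2][C:5](C)(N)[CH3:6]` and its three products `[CH2:6]=[C:5](C)N`, `[CH2:3]=[CH2:2]` and `C=[CH:7]N`? The forecaster pictured a ring of six reacting atoms in which one hydrogen shifts while two carbon-carbon single bonds give way. The forecaster reasoned that weakening three strong single bonds at once should cost a heavy price, since the new double bonds would be only partly made at the saddle point. It reasoned that the amino group on C5 should ease the cost by stabilising the emerging alkene. The forecaster thought the amino group on C7 would help the hydrogen arrive there. The barrier was expected to be large all the same, though reduced by that help. The forecaster mistakenly assumed the two amino groups to sit symmetrically, though one is on the saturated C5 and the other on the vinylic C7, and inferred that both carbon-carbon cleavages should be alike in extent. It expected the hydrogen to be shared between its two carbons, the C3-C7 bond to be stretched beyond a single bond without being separated, and the transition state to be central.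

What can be read off the drawings without any number? H6 sits on the methyl carbon C6 in the reactant and on C7 in the product. C6-H6 breaks and C7-H6 forms. C5-C2 breaks and C3-C7 breaks, which leaves C2 and C3 as a two-carbon product of their own. C5-C6 rises to a double bond, and C2-C3 rises to a double bond. The six atoms H6, C6, C5, C2, C3 and C7 make up the ring.

Where do the atoms stand at the saddle point? The calculation gives 1.23 Å for C7-H6 and 1.53 Å for C6-H6 and 2.04 Å for C5-C2 and 2.12 Å for C3-C7 at the transition state. Distances alone say nothing about how much bonding remains, and a definition is needed for that: the charges are IAO charges and the bond orders are of Wiberg's kind, in the IAO basis, at B3LYP-D3(BJ)/def2-SVP on the data set's geometries. With that settled, the hydrogen transfer shows a bond order of 0.62 for C7-H6 at the transition state and a bond order of 0.30 for C6-H6. The two carbon-carbon bonds of the chain show a bond order of 0.50 for C5-C2 and a bond order of 0.40 for C3-C7. The two bonds that gain double-bond character in the drawings show a bond order of 1.34 for C5-C6 and a bond order of 1.40 for C2-C3. How far has each changing bond come? On the hydrogen: C7-H6 has made 65% of its change in bond order, and C6-H6 has made 68% of its change in bond order. On the carbon skeleton: C5-C2 has made 48% of its change in bond order, and C3-C7 has made 60% of its change in bond order. Over the whole ring, on average the four forming and breaking bonds stand at 60% of their change in bond order. How evenly the changes are spread is put by the calculation as a synchronicity of 0.93 at the transition state.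

What must be known before an energy can be quoted? The convention comes next: the level is B3LYP-D3/TZVP in the gas phase and the energies are given in electronic energy, unless something else is named; a barrier is counted from the reactant as the data set optimised it on its own. The RGD1 data set reports no path followed from this saddle point at a DFT level; it assigned the saddle point to this reaction with a trained classifier; the energies, at B3LYP-D3/TZVP, are the set's own, and the bond orders and charges are ours, at B3LYP-D3(BJ)/def2-SVP on the set's geometries. The climb then comes out of the calculation as a 102.5 kcal/mol barrier in electronic energy at B3LYP-D3/TZVP in the gas phase (above the reactant as the data set optimised it on its own). How do the two sides compare? The calculation gives a 41.9 kcal/mol reaction energy in electronic energy at B3LYP-D3/TZVP in the gas phase (between the molecules of the two sides, each as the data set optimised it on its own). For the way back it gives a reverse barrier of 60.5 kcal/mol in electronic energy at B3LYP-D3/TZVP in the gas phase (above the separate products, each as the data set optimised it on its own).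

Now the verdicts, item by item. On the height of the barrier: the blind forecast of 50.0 kcal/mol for the barrier in electronic energy at B3LYP-D3/TZVP in the gas phase (above the reactant as the data set optimised it on its own) lies 52.5 kcal/mol under the calculated value. On the bond from the methyl carbon to the hydrogen: the blind forecast of 1.40 Å for C6-H6 at the transition state is 0.13 Å shorter than the calculated value and counts as a hit. On the bond between the chain and C7: the forecast of 2.20 Å for C3-C7 is 0.08 Å longer than the calculated value and counts as a hit. On the place of the saddle point between the two sides: the blind forecast that the transition state would be central does not hold: the transition state is late.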